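In `CCN1[CH2:3][CH:1]=[CH:2][CH2:4]1` the ring nitrogen carries an ethyl group, and the two carbons next to it, C3 and C4, each carry two hydrogens. The whole step as drawn is `CCN1[CH2:3][CH:1]=[CH:2][CH2:4]1>>CCn1[cH:3][cH:1][cH:2][cH:4]1.[H][H]`.

As drawn, from left to right, this step is a loss of dihydrogen from a five-membered ring (a 1,4-elimination across the ring).

What does the ring of the reactant hold? Read round it from the nitrogen, the atoms are C3, C1, C2 and C4, and C4 closes the ring back onto the nitrogen. That makes five ring atoms: one nitrogen and four carbons. C1 and C2 share the one carbon-carbon double bond of the ring, and each of them bears a single hydrogen. The nitrogen has three single bonds, two to the ring carbons C3 and C4 and one to the ethyl group, and it bears no hydrogen.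

Which hydrogens are lost? One comes from each methylene group: H3 from C3 and H4 from C4. The bond C3-H3 breaks and the bond C4-H4 breaks, while the second hydrogen on each of these carbons stays in place. H3 and H4 are joined by the one new bond of the step, H3-H4, and they make up the small product `[H][H]`.

What happens among the ring carbons? C3-C1 rises to a double bond, and C2-C4 rises to a double bond. C1-C2 drops to a single bond. The double bond of the reactant is thus replaced by two double bonds, one on each side of C1-C2. The bonds from the nitrogen to C3 and C4 stand on neither side of the list of changes, and the ethyl group takes no part.

What is new in the product `CCn1cccc1`? It has a pyrrole ring, with the ethyl group on its nitrogen and one hydrogen on each of its four carbons.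

Both barriers count from the reactant at its lowest located minimum, at B3LYP-D3(BJ)/def2-SVP, with geometries and harmonic frequencies of that level, as an ideal gas at 298.15 K and 1 atm; in this class one molecule passes through the saddle point. A Gibbs free energy of activation adds to the electronic barrier the changes in zero-point energy, thermal enthalpy and, times minus the temperature, entropy. The barrier goes from 45.5 kcal/mol in electronic energy to 41.4 kcal/mol in free energy: by -4.1 kcal/mol. Four in five of 159 counted reactions of the class show a correction from -4.8 kcal/mol to -3.7 kcal/mol, median -4.1 kcal/mol; here it lies inside that range. A margin of 0.7 kcal/mol around the electronic barrier less 4.1 kcal/mol took in at least four in five of these reactions: keep it for a further reaction. Here: 41.4 kcal/mol with the median correction, 41.4 kcal/mol by the calculation: 0.0 kcal/mol apart, inside the margin.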